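`CCC[NH2+:9][BH3-:1].C[C:4](C(F)F)=[O:3]`

What does replacing the propyl group on N9 by a cyclopropyl group do to the transfer of two hydrogens from an amine-borane to a ketone, and what do the two transition states look like?

The propyl group sits on N9 in `[BH3-:1][NH2+:9]CCC`, and the cyclopropyl group stands on the same atom in `[BH3-:1][NH2+:9]C1CC1`. B1, bonded directly to N9, carries H1 in both. The ketone `C[C:4](=[O:3])C(F)F` is common to the two members, with a methyl and a difluoromethyl group on the carbonyl carbon C4 and with O3 as its oxygen. The propyl reaction as drawn is `CCC[NH2+:9][BH3-:1].C[C:4](C(F)F)=[O:3]>>CCC[NH:9][BH2:1].C[C@H:4](C(F)F)[OH:3]`. H9-N9 and B1-H1 break, while H9-O3 and H1-C4 form. The varied group therefore stands directly on an atom that gives up a bond, and the boron that gives up H1 is its neighbour.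

The forecaster reasoned that the barrier would depend mostly on how readily boron would release its hydride. Compared with a saturated chain, a cyclopropyl group should pull electron density away from nitrogen. The forecaster reasoned that nitrogen would then push less negative charge onto boron and that the bond to the hydride would be harder to break. The forecaster thought that H9 would become somewhat more acidic, but it judged that the loss at boron should outweigh this gain. The forecaster expected the propyl member to have the lower barrier, and it guessed a figure for the gap.

Energies are given in electronic energy at ωB97M-V/def2-TZVP//B3LYP-D3(BJ)/def2-SVP in the gas phase and a barrier is counted from the separated molecules, unless something else is named. The blind forecast that the propyl member would have the lower barrier does not hold: the barrier in electronic energy above the separated molecules at ωB97M-V/def2-TZVP//B3LYP-D3(BJ)/def2-SVP in the gas phase for the propyl member, 2.7 kcal/mol, is higher than that for the cyclopropyl member, 1.5 kcal/mol. On the size of the gap, the blind forecast of 1.0 kcal/mol for the gap by which the propyl member would lie below the other, both barriers taken in electronic energy above the separated molecules at ωB97M-V/def2-TZVP//B3LYP-D3(BJ)/def2-SVP in the gas phase, came out 2.2 kcal/mol too large. In the calculation, the barrier in electronic energy above the separated molecules at ωB97M-V/def2-TZVP//B3LYP-D3(BJ)/def2-SVP in the gas phase of the cyclopropyl member lies 1.2 kcal/mol below that of the propyl member.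

Now the transition states. By bond order is meant the Wiberg bond order in the IAO basis, by charge the IAO charge, at B3LYP-D3(BJ)/def2-SVP. The group stands on N9, and the bonds to ask about next are H9-N9 at that atom and B1-H1 on its neighbour. The two members are about the same in the H9-N9 distance, the B1-H1 distance, the charge on H9, the charge on N9, the charge on B1, the charge on H1, the charge on C4 and the charge on O3, all at the transition state. The four reacting bonds stand at 1.42 Å for H9-O3 and 1.36 Å for H1-C4 and 1.12 Å for H9-N9 and 1.38 Å for B1-H1 at the transition state of the propyl member, against 1.45 Å for H9-O3 and 1.40 Å for H1-C4 and 1.11 Å for H9-N9 and 1.36 Å for B1-H1 at the transition state of the cyclopropyl member. Then comes the hydrogen arriving on the carbonyl carbon: H1-C4 at the transition state of the cyclopropyl member, 1.40 Å, is longer than that bond at the transition state of the propyl member, 1.36 Å.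

Within the propyl structure, B1-H1 and H1-C4 are about equally far along at the transition state of the propyl member, and at the transition state of the propyl member, H9-O3 is less advanced than H1-C4. In the same structure, at the transition state of the propyl member, H9-O3 and H9-N9 are about equally far along. Turning to the cyclopropyl structure, at the transition state of the cyclopropyl member, B1-H1 and H1-C4 are about equally far along, and at the transition state of the cyclopropyl member, H9-O3 is less advanced than B1-H1. There too, at the transition state of the cyclopropyl member, H9-O3 and H9-N9 are about equally far along. As for the position along the path, the transition state is early in both members.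

The step ends at `BNCCC` and `C[C@@H](O)C(F)F` on the propyl side, and at `BNC1CC1` and `C[C@H](O)C(F)F` on the cyclopropyl side. The two drawings of the alcohol are mirror images, but the hand is arbitrary, since each reaction gives both enantiomers. For these two endpoints, the reaction energy in electronic energy between the separate, relaxed molecules of the two sides at ωB97M-V/def2-TZVP//B3LYP-D3(BJ)/def2-SVP in the gas phase for the cyclopropyl member, -25.9 kcal/mol, is lower than that for the propyl member, -24.8 kcal/mol. One comparison of the barriers remains. The barrier in electronic energy above the separated molecules at B3LYP-D3(BJ)/def2-SVP in the gas phase for the cyclopropyl member, -5.7 kcal/mol, is lower than that for the propyl member, -4.5 kcal/mol.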